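Groups at the reacting atoms first, straight off the drawing: `COC(=O)O[C:2](=[CH2:8])[CH-:1][N+:7]#[C:6]C>>COC(=O)O[C:2]1=[CH:1][N:7]=[C:6](C)[CH2:8]1`. The step drawn here, read from left to right, is a 1,5-electrocyclisation of a C-vinyl nitrile ylide. In the open-chain reactant, C6 carries a methyl group and is triple-bonded to N7, which bears the formal positive charge. N7 is also bonded to C1, a carbon with one hydrogen and the formal negative charge. C1 is bonded to C2, and C2 carries the methyl carbonate group through an oxygen atom. C2 also has a double bond to C8, the methylene end of the chain. C6 and C8 are the atoms that join: C6-C8 forms, and it is the one new bond as drawn. In the same step, C2-C8 drops to a single bond, C1-C2 rises to a double bond, and C6-N7 is drawn double where it was triple. The product has a new ring of five atoms and no formal charges, and C8 is now a ring methylene between C2 and C6. Measured from the reactant at its lowest located minimum, the two barriers share one level, B3LYP-D3(BJ)/def2-SVP in the gas phase, which also gave geometries and harmonic frequencies; in this class one molecule passes through the saddle point. Vibrations keep half a quantum each even at absolute zero: the zero-point energy; its change on the way to the saddle point goes into the barrier. This step's barrier goes from 14.3 kcal/mol in electronic energy to 14.0 kcal/mol with zero-point energy: by -0.3 kcal/mol. 73 of this class's steps give a median correction of -0.5 kcal/mol; their middle four fifths span -0.6 kcal/mol to -0.3 kcal/mol; the step told here lies at the upper end of that range. With 0.5 kcal/mol taken off, the electronic barrier met the barrier with zero-point energy within 0.2 kcal/mol in at least four of five counted steps; the same serves for a further step of the class. Here: 13.8 kcal/mol with the median correction, 14.0 kcal/mol by the calculation: 0.2 kcal/mol apart, inside the margin.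

How often such an estimate holds was counted on some computed cases of the class; for further cases it may hold less often.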